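Problem as set: the four-membered ring ether `NC1COC1O` splits into two molecules, `N[CH:5]1[CH2:1][O:8][CH:7]1O>>N/[CH:5]=[CH:7]\O.[O:8]=[CH2:1]`. How high is the barrier, and where does the saddle point sit between the two sides? Convention for the answer: the level is B3LYP-D3/TZVP in the gas phase and the energies are given in electronic energy, unless something else is named; a barrier is counted from the reactant as the data set optimised it on its own. The energies are the RGD1 data set's own, at B3LYP-D3/TZVP; the set assigned the saddle point to this reaction with a trained classifier and reports no path followed from it at a DFT level; bond orders and charges are ours, at B3LYP-D3(BJ)/def2-SVP on the data set's geometries.

Solution, beginning with the drawing. The ring holds four atoms: C5, C1, O8 and C7. C5 bears the amino group, C7 bears the hydroxyl group, and C1 is a methylene group. On the product side there are two molecules, `N/[CH:5]=[CH:7]\O` and `[CH2:1]=[O:8]`. To get there, C5-C1 breaks and C7-O8 breaks. The two other ring bonds stay, and each is drawn double in the products: C7-C5 rises to a double bond and C1-O8 rises to a double bond. The reacting atoms are the four ring atoms themselves, so the transition state is a ring of four.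

Questions to settle: how stretched is each breaking bond at the saddle point, which has changed more, and what does it cost?

What one would expect from the structures alone. The forecaster reasoned that a thermal splitting of a four-membered ring into two double bonds should be costly on orbital-symmetry grounds. It thought that the amino group and the hydroxyl group would stabilise charge separation at the transition state, so the barrier should be reduced by them. The forecaster pictured positive character on C7 and negative character on O8, so it expected C7-O8 to be the more stretched of the two. The forecaster judged that C5-C1 would have less polar help, and it expected that bond to be stretched a little less, yet still clearly opened.

Now the geometry. The calculation gives 1.77 Å for C5-C1 and 2.25 Å for C7-O8 at the transition state. On the carbon-carbon bond: the forecast of 2.05 Å for C5-C1 came out 0.28 Å too long. On the carbon-oxygen bond: the forecast of 2.15 Å for C7-O8 came out 0.10 Å too short, which counts as a hit.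

A note on definitions for what comes next: by bond order is meant the Wiberg bond order in the IAO basis, by charge the IAO charge, at B3LYP-D3(BJ)/def2-SVP on the data set's geometries. On how far each breaking bond has come: C5-C1 has made 36% of its change in bond order at the transition state, and C7-O8 has made 75% of its change in bond order. Side by side, C7-O8 is further along than C5-C1 at the transition state. The two ring bonds that stay show up in the calculation as C7-C5 with a bond order of 1.14 at the transition state and C1-O8 with a bond order of 1.27. For the charge separation, the calculation gives a charge of 0.27 e on C7 and a charge of -0.67 e on O8. As a single measure of evenness across the bonds it gives a synchronicity of 0.65 at the transition state.

Position of the saddle point: the two breaking bonds have made 55% of their change in bond order on average at the transition state, and the saddle point is central.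

Energies. For the splitting the calculation gives a barrier of 54.6 kcal/mol in electronic energy at B3LYP-D3/TZVP in the gas phase (above the reactant as the data set optimised it on its own). On the barrier: the blind forecast of 48.0 kcal/mol for the barrier in electronic energy at B3LYP-D3/TZVP in the gas phase (above the reactant as the data set optimised it on its own) came out 6.6 kcal/mol too low. Between the two sides the calculation gives a reaction energy of 12.1 kcal/mol in electronic energy at B3LYP-D3/TZVP in the gas phase (between the molecules of the two sides, each as the data set optimised it on its own). For the way back, closing the ring from the two products, it gives a reverse barrier of 42.5 kcal/mol in electronic energy at B3LYP-D3/TZVP in the gas phase (above the separate products, each as the data set optimised it on its own).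

Answer: a barrier of 54.6 kcal/mol in electronic energy at B3LYP-D3/TZVP in the gas phase (above the reactant as the data set optimised it on its own); a central transition state.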